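Which groups sit on the reacting atoms of `C=[C:1](N)/[C:6](=[C:3](\C)N)[NH2:8]>>C=[C:1](N)[C:3](C)(N)[C-:6]=[NH2+:8]`? C1 carries an amino group and a methylene end. C3 carries an amino group and a methyl group. C6 lies between these two carbons, and its own substituent is N8, the nitrogen of a third amino group.

Sorted by what happens to the bonds, this step stands with steps that start from one molecule, from a public data set, recomputed at one level, in which likewise a carbon-carbon bond forms, a carbon-carbon bond breaks, a carbon-nitrogen single bond becomes a double bond and a carbon-carbon double bond becomes a single bond. The class takes in which changing bonds share an atom and leaves out all else in a structure; in size the members go up to 10 non-hydrogen atoms.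

What is the reactant? It is an open-chain diene with three amino groups. One double bond joins the methylene end to C1, the other joins C6 to C3, and the single bond C6-C1 links the two. The molecule carries no formal charge.

Which bonds change? C3-C1 forms and C6-C1 breaks in the same step. C1, with its amino group and methylene end, is bonded to C6 in the reactant and to C3 in the product. C6-C3 drops to a single bond, and C6-N8 rises to a double bond.

What ring appears on the way? At the saddle point C1, C3 and C6 form a ring of three atoms, and N8 lies outside it.

What is new in the product? C3 now bears four substituents: C1, C6, the methyl group and the amino group. C6 has two neighbours, C3 and N8, and a formal negative charge, while N8 has a formal positive charge.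

Both barriers count from the minimum at the reactant end of the path, at B3LYP-D3(BJ)/def2-SVP, with geometries and harmonic frequencies of that level, as an ideal gas at 298.15 K and 1 atm; in this class one molecule passes through the saddle point.

A free energy of activation holds more than the electronic barrier: the changes in zero-point energy and thermal enthalpy, and the entropy change times minus the temperature.

In free energy the barrier of this step reads 67.2 kcal/mol, in electronic energy 68.9 kcal/mol: they differ by the correction, -1.7 kcal/mol.

Among 110 steps of this class the correction runs from -2.5 kcal/mol to -0.8 kcal/mol in four cases of five, with -1.6 kcal/mol as its median; the step told here lies inside that range.

On a further step of the class take 1.6 kcal/mol off the electronic barrier and keep a margin of 0.9 kcal/mol: that held in at least four of five counted steps.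

For this step the median correction gives 67.3 kcal/mol, the computed barrier 67.2 kcal/mol: a gap of 0.1 kcal/mol, inside the margin.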